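The ethyl member: `CCc1cc[c:4](-[c:9]2[n:1][o:6][c:5](=O)[o:8]2)cc1>>CCc1cc[c:4]([N:1]=[C:9]=[O:8])cc1.O=[C:5]=[O:6]`

The difluoromethyl member: `O=[c:5]1[o:6][n:1][c:9](-[c:4]2ccc(C(F)F)cc2)[o:8]1>>O=[C:5]=[O:6].FC(F)c1cc[c:4]([N:1]=[C:9]=[O:8])cc1`

Each of the two reactions drawn here, read from left to right, is a loss of carbon dioxide from a dioxazolone to an isocyanate (the Lossen type).

Both the ethyl member and the difluoromethyl member start from one core: a five-membered dioxazolone ring attached to a benzene ring. Going round the five-membered ring, C9 is joined to N1, N1 to O6, O6 to C5, C5 to O8, and O8 back to C9. C5 carries a carbonyl oxygen, N1 and C9 share the ring double bond, and C9 is tied to the benzene carbon C4. The labels and the bond changes are the same in both members. One bond forms, C4-N1, which puts the benzene ring on nitrogen. Three bonds break: C4-C9, N1-O6 and C5-O8. C9-O8 rises to a double bond, and so does O6-C5. The one group that is changed stands on the benzene carbon para to C4: an ethyl group in the ethyl member, a difluoromethyl group in the difluoromethyl member. Two ring carbons lie between that position and C4, whichever way round the ring you count. The group is therefore further off, neither on an atom that gains or loses a bond nor next to one. C5, O6 and the carbonyl oxygen end up as carbon dioxide. N1, C9 and O8 end up as an isocyanate group on C4, and the para group stays where it was.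

One set of geometries, from the gas phase, serves both media; at 1.0 kcal/mol or less a gap counts as too close to call; the barriers are told in electronic energy, all of them at B3LYP-D3(BJ)/def2-SVP; for either member a barrier is the height above the reactant at its lowest located minimum.

In the gas phase the barrier is 42.0 kcal/mol for the ethyl member and 42.4 kcal/mol for the difluoromethyl member; the gap, 0.4 kcal/mol, is too close to call.

In a conductor-like polarizable continuum model of acetonitrile one finds a barrier of 40.8 kcal/mol for the ethyl member and of 42.1 kcal/mol for the difluoromethyl member; the gap is 1.3 kcal/mol, and the lower barrier is the ethyl member's.

Going from the gas phase to the conductor-like model of acetonitrile, the barrier of the ethyl member moves by -1.2 kcal/mol, that of the difluoromethyl member by -0.3 kcal/mol; taken as the difluoromethyl member's barrier less the ethyl member's, the gap is +0.4 kcal/mol in the gas phase and +1.3 kcal/mol in the conductor-like model of acetonitrile, a move of 0.9 kcal/mol.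

With 269 pairs of 190 reactions of this class counted, a barrier's move has a median size of 0.7 kcal/mol, a gap's move one of 0.4 kcal/mol, and eight of ten gaps move by no more than 0.9 kcal/mol; where the gap is called in the gas phase, in 63 pairs, the order holds in the conductor-like model of acetonitrile in 51, turns in none and is too close to call in 12; this pair is among those counted.

As for a further pair of this class, the gap in the gas phase stands for the gap in the conductor-like model of acetonitrile, give or take 0.9 kcal/mol in eight cases of ten; a barrier by itself moves by 0.7 kcal/mol in the median, more than a gap (0.4 kcal/mol) but less than twice as far; the 0.9 kcal/mol comes from the spread of the gaps' moves and holds nothing of the error of the continuum model.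

The gap of this pair moves by 0.9 kcal/mol, which lies within the 0.9 kcal/mol of eight in ten; too close to call in the gas phase, the pair's order is called in the conductor-like model of acetonitrile: the ethyl member has the lower barrier.

How often such an estimate holds was counted on some computed cases of the class; for further cases it may hold less often.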